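`O=[c:1]1[o:4][n:2][c:7](-[c:9]2ccc(C(F)(F)F)o2)[o:3]1`

Four bonds to sort out, C9-N2, C9-C7, N2-O4 and C1-O3, in this step: `O=[c:1]1[o:4][n:2][c:7](-[c:9]2ccc(C(F)(F)F)o2)[o:3]1>>O=[C:1]=[O:4].FC(F)(F)c1cc[c:9]([N:2]=[C:7]=[O:3])o1`. As drawn, from left to right, this step is a loss of carbon dioxide from a dioxazolone to an isocyanate (the Lossen type).

The reactant is a five-membered ring with an exocyclic carbonyl oxygen and a furan substituent. Round that ring the atoms run C1, O4, N2, C7, O3 and back to C1. C1 carries the exocyclic oxygen by a double bond and sits between the ring oxygens O4 and O3. N2 is bound to O4 and, by a double bond, to C7; it carries no substituent. C7 also holds O3 and C9. C9 belongs to the furan ring, where its neighbours are the furan oxygen and a carbon bearing hydrogen. The trifluoromethyl group stands on the other carbon bound to the furan oxygen. No atom on either side of the drawing has a formal charge.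

The product side has two molecules. One is carbon dioxide, built from C1, O4 and the exocyclic oxygen. Here C1-O3 breaks, N2-O4 breaks, and O4-C1 rises to a double bond, giving C1 two double bonds to oxygen. The other is the isocyanate, a furan with the trifluoromethyl group and, at C9, the chain N2, C7, O3. C9 passes from C7 to N2: C9-C7 breaks and C9-N2 forms. C7-O3 rises to a double bond, giving C7 two double bonds, one to N2 and one to O3. N2 ends bound to C9 and C7, and O3 ends as the terminal atom of the chain.

Reaction energies are differences between the separate, relaxed molecules of the two sides; only the level of the energy changes: the geometries are those of B3LYP-D3(BJ)/def2-SVP; electronic energies in the gas phase are used throughout. For this step the calculation gives a reaction energy of -43.8 kcal/mol at M06-2X/def2-TZVP and of -42.4 kcal/mol at ωB97M-V/def2-TZVP; that is a shift of +1.4 kcal/mol. Among the 256 steps counted for this class, the median shift is +1.6 kcal/mol, with eight of ten between +1.4 kcal/mol and +1.9 kcal/mol; this step is among those counted and lies at the lower end of that span. As to a further step of the class, add 1.6 kcal/mol to the value at M06-2X/def2-TZVP, and the result estimates its reaction energy at ωB97M-V/def2-TZVP, allowing 0.3 kcal/mol, as far as that span reaches from the median; the margin is on the shift between the two levels alone, not on how accurate either level is. On this step: -43.8 kcal/mol plus 1.6 kcal/mol gives -42.2 kcal/mol; the calculation at ωB97M-V/def2-TZVP has -42.4 kcal/mol, 0.2 kcal/mol away, inside the margin.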